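`N#Cc1cccc([N:7]=[N+:3]=[N-:2])c1.C/[CH:9]=[CH:1]\C=O`

The ring in which the bonds change has five atoms, N7, N3, N2, C9 and C1, and the step that builds it is `N#Cc1cccc([N:7]=[N+:3]=[N-:2])c1.C/[CH:9]=[CH:1]\C=O>>C[C@@H:9]1[N:2]=[N:3][N:7](c2cccc(C#N)c2)[C@@H:1]1C=O`. N7 carries the benzene ring with its cyano group, C1 carries the aldehyde group, and C9 carries the methyl group. As drawn, from left to right, this step is a 1,3-dipolar cycloaddition of an azide to an alkene. Two bonds form, N7-C1 and N2-C9. C1-C9 drops to a single bond, and N7-N3 drops to a single bond.

Those changes can be read from the drawing. What they cost cannot. How high is the saddle point between these molecules? And when somebody quotes the barrier, what exactly is being quoted: which kind of energy, counted from where, at which level? A careful reader settles those terms before accepting any figure. Here the level is ωB97M-V/def2-TZVP//B3LYP-D3(BJ)/def2-SVP in the gas phase, energies are told in electronic energy and a barrier is measured from the separated molecules, save where something else is named. Under that convention the calculation arrives at a barrier of 18.4 kcal/mol above the separated molecules, in electronic energy at ωB97M-V/def2-TZVP//B3LYP-D3(BJ)/def2-SVP in the gas phase.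

Is the bare electronic figure the whole account? The molecules also vibrate. Zero-point energy is the vibrational energy that a molecule keeps even in its lowest vibrational state. With that term included, the step shows a barrier of 19.5 kcal/mol above the separated molecules, in electronic energy with zero-point energy at ωB97M-V/def2-TZVP//B3LYP-D3(BJ)/def2-SVP in the gas phase. At B3LYP-D3(BJ)/def2-SVP in the gas phase, electronic energy with zero-point energy in place of electronic energy raises the barrier, counted from the separated molecules, by 1.1 kcal/mol.

What does enthalpy make of the same saddle point? The answer is a barrier of 19.0 kcal/mol above the separated molecules, in enthalpy at ωB97M-V/def2-TZVP//B3LYP-D3(BJ)/def2-SVP in the gas phase. At B3LYP-D3(BJ)/def2-SVP in the gas phase, enthalpy in place of electronic energy moves the barrier, counted from the separated molecules, by 0.6 kcal/mol: the two values count as about the same.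

Free energy comes next, and it brings choices of its own. The harmonic treatment yields a barrier of 32.4 kcal/mol above the separated molecules, in free energy (harmonic, 1 atm) at ωB97M-V/def2-TZVP//B3LYP-D3(BJ)/def2-SVP in the gas phase. At B3LYP-D3(BJ)/def2-SVP in the gas phase, free energy (harmonic, 1 atm) in place of electronic energy raises the barrier, counted from the separated molecules, by 14.0 kcal/mol.

How much hangs on the low modes? Their separate treatment brings a barrier of 33.4 kcal/mol above the separated molecules, in free energy (low modes after Grimme, 1 atm) at ωB97M-V/def2-TZVP//B3LYP-D3(BJ)/def2-SVP in the gas phase. At B3LYP-D3(BJ)/def2-SVP in the gas phase, free energy (low modes after Grimme, 1 atm) in place of electronic energy raises the barrier, counted from the separated molecules, by 15.0 kcal/mol.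

And the standard state? A change of it yields a barrier of 30.5 kcal/mol above the separated molecules, in free energy (harmonic, 1 M) at ωB97M-V/def2-TZVP//B3LYP-D3(BJ)/def2-SVP in the gas phase. The same change, with the low modes treated separately, yields a barrier of 31.5 kcal/mol above the separated molecules, in free energy (low modes after Grimme, 1 M) at ωB97M-V/def2-TZVP//B3LYP-D3(BJ)/def2-SVP in the gas phase.

One question remains: what do other levels report when the structures stay fixed? One set of structures, the saddle point and the minima on both sides as optimised at B3LYP-D3(BJ)/def2-SVP, gives a barrier in electronic energy above the separated molecules in the gas phase of 12.9 kcal/mol at B3LYP-D3(BJ)/def2-SVP, 10.8 kcal/mol at B3LYP-D3(BJ)/6-31G(d), 17.1 kcal/mol at M06-2X/6-311+G(d,p), 17.3 kcal/mol at ωB97X-D/def2-SVP and 18.4 kcal/mol at ωB97M-V/def2-TZVP. A sceptic then takes each replacement by itself, against the level of the geometry. The first replacement keeps the functional: from B3LYP-D3(BJ)/def2-SVP to B3LYP-D3(BJ)/6-31G(d)//B3LYP-D3(BJ)/def2-SVP the barrier, counted from the separated molecules, falls by 2.1 kcal/mol; both barriers are in electronic energy in the gas phase. The next replacement is a new functional and basis set: from B3LYP-D3(BJ)/def2-SVP to M06-2X/6-311+G(d,p)//B3LYP-D3(BJ)/def2-SVP the barrier, counted from the separated molecules, rises by 4.2 kcal/mol; both barriers are in electronic energy in the gas phase. The last comparison keeps the basis set: from B3LYP-D3(BJ)/def2-SVP to ωB97X-D/def2-SVP//B3LYP-D3(BJ)/def2-SVP the barrier, counted from the separated molecules, rises by 4.4 kcal/mol; both barriers are in electronic energy in the gas phase.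

Where does the step lead? The path ends with a -16.0 kcal/mol reaction energy between the minima at the two ends of the path, in electronic energy at B3LYP-D3(BJ)/def2-SVP in the gas phase. The calculation also reports a -21.7 kcal/mol reaction energy between the minima at the two ends of the path, in electronic energy at ωB97M-V/def2-TZVP//B3LYP-D3(BJ)/def2-SVP in the gas phase.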